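`C[C:7](C)=[O+:3][O-:1].COC(=O)CC[OH:2]`

The carbon C7 of `C[C:7](C)=[O+:3][O-:1]` carries two methyl groups and a double bond to O3; O3 carries the formal positive charge and is joined to the terminal O1, which carries the formal negative charge. The partner `COC(=O)CC[OH:2]` has its hydroxyl group at the end of a two-carbon chain: O2 is bonded to H2 and to a methylene carbon, and the other end of the chain holds a methyl ester group. The step as drawn is `C[C:7](C)=[O+:3][O-:1].COC(=O)CC[OH:2]>>COC(=O)CC[O:2][C:7](C)(C)[O:3][OH:1]`. The step drawn here, read from left to right, is a gas-phase addition of the O-H bond of a single water or alcohol molecule across a carbonyl oxide.

Comparing the two sides of the drawing gives the changes. C7-O2 is a new bond, O1-H2 is a new bond, and O2-H2 is lost, so two bonds form and one breaks. C7-O3 drops to a single bond. On the right-hand side C7 has four neighbours, namely O2, O3 and the two methyl carbons, and the former H2 is bonded to O1. Both formal charges are gone from the product as drawn. The ester group and the two methyl groups keep their bonds in the drawing. The structures leave three things open: how high the barrier of this step is, where its transition state lies, and how far the bond changes have come there.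

In what follows, energies are given in electronic energy at B3LYP-D3(BJ)/def2-SVP in the gas phase, unless something else is named, and a barrier is counted from the complex of the two partners. In the same way, charges are IAO charges and bond orders are Wiberg bond orders in the IAO basis.

The calculated path is followed from the reactant end, and the atoms to look at are C7, O2, O1 and H2: 2% into the stretch of the path in which the bonds change, the electronic energy at B3LYP-D3(BJ)/def2-SVP in the gas phase stands at 11.0 kcal/mol above the complex of the two partners; C7-O2 is 2.29 Å long (bond order 0.12), O1-H2 is 1.65 Å long (0.17), O2-H2 is 1.01 Å long (0.71). Where does the transition state lie? The transition state lies at 29% of the stretch of the path in which the bonds change. How high does it stand? The calculation gives a barrier in electronic energy above the complex of the two partners at B3LYP-D3(BJ)/def2-SVP in the gas phase that comes to 13.3 kcal/mol, with a barrier in electronic energy above the complex of the two partners at ωB97M-V/def2-TZVP//B3LYP-D3(BJ)/def2-SVP in the gas phase that comes to 14.0 kcal/mol right beside it. How far have the bond changes come there? Judged by how far the bond changes have come at the transition state, 27% on average (under 40% early, over 60% late), the transition state is early; the per cent of the stretch says where it lies on the way, which is another measure. And the two bonds to H2? At the transition state, O1-H2 and O2-H2 are about equally far along. Along the path the bonds change in one stage.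

Near the close of the stretch, C7, O2, O1 and H2 are again the atoms to look at: 99% into the stretch of the path in which the bonds change, the electronic energy at B3LYP-D3(BJ)/def2-SVP in the gas phase stands at 17.6 kcal/mol below the complex of the two partners; C7-O2 is 1.44 Å long (bond order 0.92), O1-H2 is 0.98 Å long (0.80), O2-H2 is 1.83 Å long (0.07). The point at 99% of that stretch is not the path's end: its energy stands 6.3 kcal/mol above the minimum at the product end of the path. The step has a -23.9 kcal/mol reaction energy in electronic energy between the minima at the two ends of the path at B3LYP-D3(BJ)/def2-SVP in the gas phase.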